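`C/[N+:3]([O-:1])=[CH:8]/c1cccc(Cl)c1.C1CC1[C:2]#[CH:5]`

As drawn, the reacting carbon C8 of `C/[N+:3]([O-:1])=[CH:8]/c1cccc(Cl)c1` carries a chlorophenyl ring and a hydrogen, while N3 carries a methyl group and a formal positive charge, and O1 a formal negative charge. This molecule meets a terminal alkyne in both cases, with a hydrogen on C5 and the varied group on C2: `C1CC1[C:2]#[CH:5]` in the cyclopropyl member and `COC[C:2]#[CH:5]` in the methoxymethyl member. The cyclopropyl reaction is drawn as `C/[N+:3]([O-:1])=[CH:8]/c1cccc(Cl)c1.C1CC1[C:2]#[CH:5]>>C[N:3]1[O:1][CH:5]=[C:2](C2CC2)[C@@H:8]1c1cccc(Cl)c1`, and the methoxymethyl reaction differs from it only at that group. C8-C2 and O1-C5 form, and a five-membered ring closes. The one change therefore sits directly on C2, an atom that gains a bond.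

The forecaster reasoned that the cyclopropyl ring would conjugate with the triple bond and stabilise the alkyne in its ground state. It reasoned that this stabilisation would have to be repaid on the way to the transition state. The forecaster thought that raising the alkyne orbitals would give no help here. For the methoxymethyl chain the forecaster expected no conjugation and a weak inductive pull from its oxygen. The forecaster pictured the floppy chain rotating away from the incoming aryl ring. The forecaster expected the methoxymethyl member to have the lower barrier, and it guessed a figure for the gap.

The setting, unless another is named: electronic energy, ωB97M-V/def2-TZVP//B3LYP-D3(BJ)/def2-SVP, the gas phase, with a barrier measured from the separated molecules. On the direction of the effect, the blind forecast that the methoxymethyl member would have the lower barrier holds: the barrier in electronic energy above the separated molecules at ωB97M-V/def2-TZVP//B3LYP-D3(BJ)/def2-SVP in the gas phase for the cyclopropyl member, 16.0 kcal/mol, is higher than that for the methoxymethyl member, 14.1 kcal/mol. As to its size, the blind forecast of 1.5 kcal/mol for the gap by which the methoxymethyl member would lie below the other, both barriers taken in electronic energy above the separated molecules at ωB97M-V/def2-TZVP//B3LYP-D3(BJ)/def2-SVP in the gas phase, came out 0.4 kcal/mol too small, which counts as a hit. Put directly, the barrier in electronic energy above the separated molecules at ωB97M-V/def2-TZVP//B3LYP-D3(BJ)/def2-SVP in the gas phase of the cyclopropyl member lies 1.9 kcal/mol above that of the methoxymethyl member.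

The transition states come next. By bond order is meant the Wiberg bond order in the IAO basis, by charge the IAO charge, at B3LYP-D3(BJ)/def2-SVP. The transition state is early in both members. The two new bonds can be taken one member at a time: O1-C5 and C8-C2 are about equally far along at the transition state of the cyclopropyl member, and O1-C5 and C8-C2 are about equally far along at the transition state of the methoxymethyl member. For the other reacting positions, the two members are about the same in the share of its change in bond order that C8-C2 has made, the share of its change in bond order that O1-C5 has made, the charge on C8, the charge on O1 and the charge on C5, all at the transition state. At C2, the carbon that carries the varied group, the calculation has a charge of -0.09 e on C2 at the transition state of the cyclopropyl member beside a charge of -0.11 e on C2 at the transition state of the methoxymethyl member.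

The step ends at `CN1OC=C(C2CC2)[C@@H]1c1cccc(Cl)c1` in one case and at `COCC1=CON(C)[C@@H]1c1cccc(Cl)c1` in the other. For these two end points, the reaction energy in electronic energy between the separate, relaxed molecules of the two sides at ωB97M-V/def2-TZVP//B3LYP-D3(BJ)/def2-SVP in the gas phase for the methoxymethyl member, -48.9 kcal/mol, is lower than that for the cyclopropyl member, -46.2 kcal/mol. A second pair of barriers comes from the optimisation stage, where the barrier in electronic energy above the separated molecules at B3LYP-D3(BJ)/def2-SVP in the gas phase for the cyclopropyl member, 11.6 kcal/mol, is higher than that for the methoxymethyl member, 9.8 kcal/mol.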